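In `C1CC[C:7]([N-:1][N+:6]#[C:4]C2CC2)=[C:10]([CH3:5])C1>>C1CC/[C:7](=[N:1]/[N:6]=[CH:4]/C2CC2)[C:10](=[CH2:5])C1`, the bonds to be made and broken are H5-C4, which forms, and H5-C5, which breaks. As drawn, from left to right, this step is a [1,6] shift of hydrogen from a methyl group, cis to the dipole on the far carbon of the vinyl group, to the nitrile carbon of an N-vinyl nitrile imine, giving an azine. This shift is one of two rival steps of this nitrile imine, and this calculation does not show it to beat the other, ring closure to a 4H-pyrazole. The reactant is built on a six-membered carbocycle with one double bond in it. That double bond joins the ring carbons C7 and C10. C10 bears the methyl carbon C5, and H5 is one of the three hydrogens on C5. C7 bears N1, which carries the formal negative charge and is bonded to N6, which carries the formal positive charge. N6 is triple-bonded to C4, and C4 bears a cyclopropyl group and no hydrogen. H5 passes from C5 to C4, which then holds the former H5 and the cyclopropyl group. C5-C10 rises to a double bond, giving an exocyclic methylene group on the ring at C10. C10-C7 drops to a single bond. C7-N1 rises to a double bond. The triple bond N6-C4 becomes a double bond. The product carries no formal charges. Every barrier here is an electronic energy at B3LYP-D3(BJ)/def2-SVP; the structures are the gas-phase ones throughout, and a solvent model is laid on them in single-point calculations; every barrier is taken from the reactant at its lowest located minimum. This step has a barrier of 24.6 kcal/mol in the gas phase and one of 24.0 kcal/mol in a conductor-like polarizable continuum model of acetonitrile, a shift of -0.6 kcal/mol with the change of medium. In the class as counted, 99 steps, the median shift of the barrier is -0.7 kcal/mol; eight of ten lie between -1.1 kcal/mol and -0.3 kcal/mol; this step is one of the counted; it lies within that span. If a further step of this class is in question, take 0.7 kcal/mol off its barrier in the gas phase to estimate the one in the conductor-like model of acetonitrile, in most cases within 0.4 kcal/mol (so far does the span reach from its median); what the margin covers is the shift's spread among the counted steps, not a model's error; at 0.4 kcal/mol the margin is over half of the median's 0.7 kcal/mol: the rule says which way the barrier shifts rather than how far. This step's barrier by the rule is 24.6 kcal/mol less 0.7 kcal/mol, which is 23.9 kcal/mol, and the calculation in the conductor-like model of acetonitrile has 24.0 kcal/mol; the two lie 0.1 kcal/mol apart, inside the margin; had nothing been taken off, 0.6 kcal/mol would lie between the two.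

How often such an estimate holds was counted on some computed cases of the class; for further cases it may hold less often.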